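Notes on this step, for later. The forecaster saw the structures, the bonds that change and the question, and it saw no number from the calculation.

The step as drawn: `c1c(-c2ccc(o2)/[CH:4]=[N:9]\c2ccc(cc2)F)c2ccccc2cc1.C1[N:8](/[CH:2]=[CH:3]/C)[C@@H](CC1)[C:11]([OH:1])=O>>c1cccc2c1cccc2-c1ccc(o1)[C@H:4]([NH:9]c1ccc(cc1)F)[C@@H:3](/[CH:2]=[N+:8]1/[C@@H](CCC1)[C:11](=O)[O-:1])C`

The drawing shows an addition of a proline enamine to an imine.

Reading the drawing: in the substrate, C4 is the imine carbon, double-bonded to N9. C4 also bears a furan ring with a naphthyl group on it, and N9 bears a fluorophenyl ring. In the propanal proline enamine, C3 carries the methyl group and is double-bonded to C2. C2 sits on N8, the nitrogen of a five-membered ring. That ring also bears the acid group, with C11, O1 and the proton H1. The bonds C4-C3 and N9-H1 form, and H1-O1 breaks. In the product, C2-C3 becomes a single bond, N8-C2 becomes double and N9-C4 becomes single. N8 carries a positive formal charge there and O1 a negative one.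

The forecaster reasoned that C3 would attack C4 while the acid would hand H1 to N9 in one cyclic arrangement. It pictured the acid proton in weak contact with N9 in the reactants. It thought that contact would pre-activate the imine. It thought dispersion with the large naphthyl-furyl system would stabilise the reactants and raise the barrier a little. The furan ring was thought to lower the electrophilicity of C4 somewhat. The forecaster reasoned that the fluorophenyl group would make N9 a weak base but would stabilise negative charge there. It expected charge separation to be costly in the gas phase, but close ion pairing in the cyclic arrangement should offset much of that. The forecaster inferred a figure for the barrier from these points.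

The forecaster expected C4-C3 to sit at a typical length for an enamine addition to a proton-activated electrophile.

The forecaster reasoned that N9 would grow more basic as charge built there and would pull H1 away from O1. It expected H1 to be partly transferred at the saddle point, with H1-O1 stretched past a normal hydroxyl length and closer to oxygen than to nitrogen. The weak basicity of the aryl imine nitrogen should support that.

Now the calculation.

A neural network potential named OrbMol v2 produced both geometries and energies.

For the energies, values are gas-phase electronic energy, measured from the complex of both partners.

The step comes out with a barrier of 18.5 kcal/mol. The blind guess of 12.0 kcal/mol for the barrier lay 6.5 kcal/mol too low. The start is one located arrangement of the partners, in one conformer, which need not be the lowest.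

For the step as a whole, the calculation gives a reaction energy of -4.0 kcal/mol, from the first minimum to the last.

Now the new carbon-carbon bond. The product shows C4-C3 at 1.56 Å at the end of the path. Next to that stands a C4-C3 distance of 2.27 Å at the saddle. The forecast of 2.05 Å for C4-C3 proved 0.22 Å too short.

GFN2-xTB provided the Wiberg bond orders.

The same carbon pair carries a bond order of 0.28 for C4-C3 in the transition structure. Around it, the enamine part shows a bond order of 1.43 for C2-C3 and a bond order of 1.38 for N8-C2. The imine part shows a bond order of 1.36 for N9-C4, and the acid group shows a bond order of 1.41 for O1-C11.

Then the proton. Its two bonds come with a bond order of 0.78 for N9-H1 and a bond order of 0.12 for H1-O1. The acid group of the reactant shows H1-O1 at 0.99 Å at the path's start, and the nitrogen of the product shows N9-H1 at 1.02 Å at the end of the path. The saddle point has N9-H1 measuring 1.06 Å at the saddle point, next to an H1-O1 distance of 1.58 Å in the transition state. The guess of 1.18 Å for H1-O1 lay 0.40 Å too short. The potential approximates ωB97M-V with def2-TZVPD. The energy of the saddle point was lowered by three tenths of a kcal/mol, a shift fitted to DFT on related steps. The electronic energies contain no zero-point energy, and a hydrogen moves in this step.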